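In `CS[C@H]1C[C@@H:6]2[CH:2]=[N:3][C@@:1]1(c1ccccc1)[N:8]=[N:7]2>>CS[C@H]1C[CH:6]=[CH:2][N:3]=[C:1]1c1ccccc1.[N:7]#[N:8]` two bonds have to break, C1-N8 and N7-C6. Both tie the two-nitrogen bridge to the rest of the reactant. The reactant is a bicycle with C1 and C6 as its bridgeheads, and three bridges of two atoms each run between them: N8 and N7, joined by a double bond; C2 and N3, also joined by a double bond; and a methylene next to the carbon that carries the methylthio group. C1 also bears the phenyl group.

With C1-N8 and N7-C6 broken, N7-N8 rises to a triple bond and the two nitrogens leave as dinitrogen. The remaining ring then has to redraw its double bonds: C1-N3 rises to a double bond, C6-C2 rises to a double bond, and C2-N3 drops to a single bond. What stays is a six-membered ring made of C1, N3, C2, C6, the methylene and the carbon with the methylthio group, and the phenyl group stays on C1.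

The step drawn here, read from left to right, is a retro-Diels-Alder loss of dinitrogen from the bicyclic adduct of an azine and an alkene.

The reactant, the saddle point and the products were optimised at B3LYP-D3(BJ)/def2-SVP, and every other level named here is a single point on those geometries. A chemist planning this step has two plain questions. How high is the barrier on the way to dinitrogen, and how much does that number differ from one level to another? Barriers are counted from the reactant at its lowest located minimum; unless something else is named they are given in electronic energy, in the gas phase, at B3LYP-D3(BJ)/def2-SVP.

The starting figure for the bicycle is a 9.5 kcal/mol barrier in electronic energy above the reactant at its lowest located minimum at B3LYP-D3(BJ)/def2-SVP in the gas phase. The first single point gives an 8.8 kcal/mol barrier in electronic energy above the reactant at its lowest located minimum at B3LYP/6-31G(d)//B3LYP-D3(BJ)/def2-SVP in the gas phase. The second one brings an 11.2 kcal/mol barrier in electronic energy above the reactant at its lowest located minimum at M06-2X/6-311+G(d,p)//B3LYP-D3(BJ)/def2-SVP in the gas phase. The third one comes with a 12.7 kcal/mol barrier in electronic energy above the reactant at its lowest located minimum at ωB97M-V/def2-TZVP//B3LYP-D3(BJ)/def2-SVP in the gas phase.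

Now the other end of the step, where the six-membered ring and dinitrogen stand against the bicycle. Here the calculation has a reaction energy in electronic energy between the separate, relaxed molecules of the two sides at B3LYP-D3(BJ)/def2-SVP in the gas phase that comes to -38.0 kcal/mol. Beside it stands a reaction energy in electronic energy between the separate, relaxed molecules of the two sides at B3LYP/6-31G(d)//B3LYP-D3(BJ)/def2-SVP in the gas phase that comes to -42.4 kcal/mol. The next single point carries a reaction energy in electronic energy between the separate, relaxed molecules of the two sides at M06-2X/6-311+G(d,p)//B3LYP-D3(BJ)/def2-SVP in the gas phase that comes to -39.7 kcal/mol. The third one has a reaction energy in electronic energy between the separate, relaxed molecules of the two sides at ωB97M-V/def2-TZVP//B3LYP-D3(BJ)/def2-SVP in the gas phase that comes to -38.7 kcal/mol.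

Back to the barrier, and to the question of how far each single point stands from the figure at the level of the geometries. Take them in the order used above. In electronic energy in the gas phase, the change from B3LYP-D3(BJ)/def2-SVP to B3LYP/6-31G(d)//B3LYP-D3(BJ)/def2-SVP moves the barrier, counted from the reactant at its lowest located minimum, by 0.7 kcal/mol, which counts as about the same. For the second single point, in electronic energy in the gas phase, the change from B3LYP-D3(BJ)/def2-SVP to M06-2X/6-311+G(d,p)//B3LYP-D3(BJ)/def2-SVP raises the barrier, counted from the reactant at its lowest located minimum, by 1.7 kcal/mol. And for the third, in electronic energy in the gas phase, the change from B3LYP-D3(BJ)/def2-SVP to ωB97M-V/def2-TZVP//B3LYP-D3(BJ)/def2-SVP raises the barrier, counted from the reactant at its lowest located minimum, by 3.2 kcal/mol.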